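The question is this: how far along its path does the saddle point of the step `COc1cccc[c:9]1[N+:8]#[C-:1]>>COc1cccc[c:9]1[C:1]#[N:8]` lie, and where does that place the step among others of its class?

C9-C1 forms. C9-N8 breaks in the same step. As drawn, from left to right, this step is a rearrangement of an isocyanide to a nitrile.

The reactant is `COc1cccc[c:9]1[N+:8]#[C-:1]` and the product is `COc1cccc[c:9]1[C:1]#[N:8]`. The two structures are isomers: they hold the same atoms, joined in a different order. Each contains one benzene ring of six carbon atoms. In the reactant, C9 is one of those ring carbons and is bonded to N8. N8 is joined by a triple bond to C1, and C1 ends the chain. As drawn, N8 carries a formal positive charge and C1 a formal negative charge. The ring therefore bears an isocyano group, attached through its nitrogen atom.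

In the product, C9 is bonded to C1, C1 is joined by a triple bond to N8, and N8 ends the chain. Neither atom carries a formal charge as drawn. The ring now bears a cyano group, attached through its carbon atom. The triple bond between C1 and N8 appears on both sides of the drawing, so the drawn change lies in the two bonds at C9. Three labelled atoms take part: C9, which is bonded to one of the other two on each side, and the pair C1 and N8, which swap their positions relative to the ring.

Now the groups at and beside the reacting atoms. C9 bears no hydrogen atom. One ring neighbour of C9 bears a methoxy group, with its oxygen atom bonded to the ring and a methyl group on that oxygen. The other ring neighbour of C9 bears a hydrogen atom, as do the two ring carbons beyond it and the one beside the methoxy carbon, which makes four ring hydrogens in all. C1 and N8 bear no groups of their own on either side. The product keeps the methoxy group on that same ring carbon beside C9, and the cyano group stands where the isocyano group stood.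

At B3LYP-D3(BJ)/def2-SVP in the gas phase: electronic energies, counted from the minimum at the reactant end of the path; a bond's progress is the share made of its change in Wiberg bond order between the path's two ends. This step's barrier is 41.4 kcal/mol and its reaction energy -21.0 kcal/mol. The saddle point in numbers: C9-C1 1.62 Å (bond order 0.72) and C9-N8 1.82 Å (bond order 0.42). On the mean the two forming and breaking bonds have come 63% of their way at the saddle point; the 195 steps of its class computed alike show a median of 61%, eight of ten between 53% and 62%: this step lies at the upper edge of that span, within a point of its end. Three classes computed alike, in the order of their median reaction energies, each with that median and with the median of how far the bonds have come at its saddle points: a 1,3-dipolar cycloaddition of a nitrile ylide to an alkene, 166 steps: -61.9 kcal/mol, 23%; this step's class, 195 steps: -19.3 kcal/mol, 61%; a loss of carbon monoxide from a furan-2,3-dione to an alpha-oxoketene, 158 steps: +18.8 kcal/mol, 69%. On a next step of this step's class allow for 8 points to either side of the class's median: eight of ten or more of its steps lie within that. At the more reliable ωB97M-V/def2-TZVP the median reaction energy for the 1,3-dipolar cycloaddition of a nitrile ylide to an alkene would be about -70 kcal/mol in place of -61.9 kcal/mol.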